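The ring of `CC[C:6]1=[C:3](C(C)(C)C)[O:1][C:2](=[O:8])[C:9]1=[O:4]` has five atoms. Going round it, O1 is bonded to C2, C2 to C9, C9 to C6, C6 to C3, and C3 back to O1. C2 carries O8, C9 carries O4, and C3 carries a tert-butyl group. C6 carries the group that varies: ethyl in this molecule, acetyl in `CC(=O)C1=C(C(C)(C)C)OC(=O)C1=O`.

Which bonds have to change? Two bonds break, O1-C2 and C2-C9, and C2 departs with O8 as carbon monoxide. In the chain that remains, C9-C6 rises to a double bond, C6-C3 drops to a single bond, and O1-C3 rises to a double bond; in the carbon monoxide, C2-O8 rises to a triple bond. C9 becomes the ketene carbon, and C3 becomes a ketone carbon. The products are `CCC(=C=O)C(=O)C(C)(C)C` for the ethyl member and `CC(=O)C(=C=O)C(=O)C(C)(C)C` for the acetyl member.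

Where does the change sit relative to all this? C6 keeps its three neighbours, and the varied group stands on it. Both C9 and C3, the atoms next to C6, take part in the reorganisation.

What would the acetyl group do to the barrier? The ethyl group should serve as a nearly neutral reference. The forecaster reasoned that negative charge should build at C6 as the ring opens. It reasoned that an acetyl group on C6 would spread that charge and should stabilise the forming ketene. The forecaster concluded that the acetyl member would have the lower barrier by a moderate margin.

Barriers are counted from the reactant at its lowest located minimum; unless something else is named they are given in electronic energy, in the gas phase, at ωB97M-V/def2-TZVP//B3LYP-D3(BJ)/def2-SVP. The blind forecast that the acetyl member would have the lower barrier holds: the barrier in electronic energy above the reactant at its lowest located minimum at ωB97M-V/def2-TZVP//B3LYP-D3(BJ)/def2-SVP in the gas phase for the ethyl member, 35.0 kcal/mol, is higher than that for the acetyl member, 31.7 kcal/mol. As for the size of the separation, the blind forecast of 2.5 kcal/mol for the gap by which the acetyl member would lie below the other, both barriers taken in electronic energy above the reactant at its lowest located minimum at ωB97M-V/def2-TZVP//B3LYP-D3(BJ)/def2-SVP in the gas phase, came out 0.8 kcal/mol too small, which counts as a hit. In the calculation, the barrier in electronic energy above the reactant at its lowest located minimum at ωB97M-V/def2-TZVP//B3LYP-D3(BJ)/def2-SVP in the gas phase of the ethyl member lies 3.3 kcal/mol above that of the acetyl member.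

Which bond is the one to ask about now? C9 stands next to C6, and C2-C9 is the bond that breaks at C9. By bond order is meant the Wiberg bond order in the IAO basis, by charge the IAO charge, at B3LYP-D3(BJ)/def2-SVP. For this bond, C2-C9 at the transition state of the ethyl member, 2.18 Å, is longer than that bond at the transition state of the acetyl member, 2.11 Å.

What of the other breaking bond, O1-C2, and of the charge on C9? The two members are about the same in the O1-C2 distance and the charge on C9, all at the transition state. The acetyl member shows O1-C2 at 2.10 Å and C2-C9 at 2.11 Å at the transition state of the acetyl member, and the ethyl member shows O1-C2 at 2.13 Å and C2-C9 at 2.18 Å at the transition state of the ethyl member. O1-C2 is further along than C2-C9 at the transition state of the acetyl member.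

O1 is the ring atom that parts from C2, and its charge is the next question. The charge on O1 at the transition state of the ethyl member, -0.42 e, is more negative than that at the transition state of the acetyl member, -0.39 e. At C2, the ethyl member has C2 with a charge of 0.24 e at the transition state of the ethyl member, and the acetyl member has C2 with a charge of 0.26 e at the transition state of the acetyl member. Along the path, the transition state is late in both members.

Where does the step end in each member? The reaction energy in electronic energy between the separate, relaxed molecules of the two sides at ωB97M-V/def2-TZVP//B3LYP-D3(BJ)/def2-SVP in the gas phase for the ethyl member, 15.7 kcal/mol, is higher than that for the acetyl member, 12.4 kcal/mol.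

How do the two barriers stand at the other level of the calculation? The barrier in electronic energy above the reactant at its lowest located minimum at B3LYP-D3(BJ)/def2-SVP in the gas phase for the acetyl member, 33.2 kcal/mol, is lower than that for the ethyl member, 35.5 kcal/mol.

How does the C2-C9 distance at the transition state go with the barrier in this pair? In this pair the lower barrier in electronic energy above the reactant at its lowest located minimum at ωB97M-V/def2-TZVP//B3LYP-D3(BJ)/def2-SVP in the gas phase goes with the shorter C2-C9 distance at the transition state.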